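Notes on this one, starting with what sits at the reacting atoms as drawn: `C[C:3]1=[CH:6][C@@H:1]2[C:2](=O)[O:10][C@H:8]1[C:9](Br)=[CH:11]2>>C[c:3]1[cH:6][cH:1][cH:11][c:9](Br)[cH:8]1.O=[C:2]=[O:10]`. As drawn, from left to right, this step is a retro-Diels-Alder loss of carbon dioxide from the bicyclic adduct of a 2-pyrone and an alkyne. The reactant `C[C:3]1=[CH:6][C@H:1]2[CH:11]=[C:9](Br)[C@@H:8]1[O:10][C:2]2=O` is a bicycle with C1 and C8 as bridgeheads, each carrying one hydrogen. Three two-atom bridges join them: C6 and C3, C11 and C9, C2 and O10. C2 carries the carbonyl oxygen and is bonded to C1 and O10, while the bridge oxygen O10 is bonded to C8. The methyl group sits on C3 and the bromine on C9, and both of those carbons are direct neighbours of C8. On the other bridgehead, C1 has C6 and C11 as neighbours, each with a hydrogen. Two bonds break: C1-C2 and C8-O10. O10-C2 rises to a double bond, and the C2 and O10 bridge leaves as carbon dioxide, `O=C=O`. The two drawn double bonds, C6-C3 and C11-C9, and the ring bonds C1-C6, C1-C11, C3-C8 and C8-C9 become bonds of the benzene ring of `Cc1cccc(Br)c1`, whose two substituents are meta to each other. The barriers told here are electronic energies, all at B3LYP-D3(BJ)/def2-SVP; every barrier is taken from the reactant at its lowest located minimum; every structure stays as optimised in the gas phase; a solvent model changes the energy alone. From the gas phase to a conductor-like polarizable continuum model of acetonitrile this step's barrier goes from 16.3 kcal/mol to 15.3 kcal/mol: the change of medium shifts the barrier by -1.0 kcal/mol. In the class as counted, 367 steps, a median shift of -1.0 kcal/mol is found, and a span of -1.8 kcal/mol to -0.2 kcal/mol for eight of ten; this step belongs to those counted and lies within that span. If a further step of this class is in question, take 1.0 kcal/mol off its barrier in the gas phase to estimate the one in the conductor-like model of acetonitrile, plus or minus 0.8 kcal/mol, the span's greatest distance from the median; the margin is on the shift alone, not on how true the continuum model is; with 0.8 kcal/mol of margin on 1.0 kcal/mol, eight cases of ten share the sign of the shift, while its size runs from -1.8 kcal/mol to -0.2 kcal/mol. Put to this step, the rule gives 16.3 kcal/mol less 1.0 kcal/mol, or 15.3 kcal/mol: to the tenth the barrier computed in the conductor-like model of acetonitrile; the barrier in the gas phase, left as it is, lies 1.0 kcal/mol from the value computed in the conductor-like model of acetonitrile.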